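`O=[C:4]1[CH:5]=[C:1](Cl)[C@@H:6]1F`

Chlorine on C1 and fluorine on C6 are the groups at the reacting atoms of `O=[C:4]1[CH:5]=[C:1](Cl)[C@@H:6]1F>>O=[C:4]=[CH:5]/[C:1](Cl)=[CH:6]\F`. As drawn, from left to right, this step is an electrocyclic ring opening of a cyclobutenone to a vinylketene. The left side is a four-membered carbon ring, C4, C5, C1 and C6 in that order, with C4 the carbonyl carbon and a double bond between C5 and C1. C6 is a stereocentre, drawn with one defined configuration, and it stands next to the carbonyl carbon. The right side is an open chain, with a ketene unit at C4 and C5 at one end and a carbon-carbon double bond bearing the chlorine and the fluorine at the other. The C4-C6 bond breaks, and no atom pair gains a new bond. C4-C5 rises to a double bond, C1-C6 rises to a double bond, and C5-C1 drops to a single bond. C6 ceases to be a stereocentre; the product's C1-C6 double bond is drawn with the fluorine cis to C5 and trans to the chlorine. Both reaction energies are taken between the reactant and the product, each at its lowest located minimum, the reactant side's energy being taken off the product side's; everything here is at B3LYP-D3(BJ)/def2-SVP in the gas phase, the geometries and harmonic frequencies too; the class is one in which one molecule becomes another. For this step the calculation gives a reaction energy of -5.4 kcal/mol in electronic energy and of -6.5 kcal/mol with zero-point energy: its correction is -1.1 kcal/mol. Every vibration keeps some energy even at absolute zero, its zero-point energy; as many molecules leave as entered, and what changes is how stiff the vibrations are. Whatever the class, over 14,077 computed steps in which one molecule becomes another, the largest with 26 non-hydrogen atoms, around a median of 0.0 kcal/mol, four in five of the corrections lie from -0.9 kcal/mol to +1.8 kcal/mol; for any such step of a class not counted here the electronic reaction energy stands as the estimate; margin 1.8 kcal/mol. For the 919 steps counted in this class alone the correction has a median of -1.0 kcal/mol and spans -1.3 kcal/mol to -0.6 kcal/mol in four cases of five; the step told here stands inside that range. On a further step of the class the estimate of the reaction energy with zero-point energy is its electronic reaction energy less 1.0 kcal/mol, give or take 0.4 kcal/mol (how far that range reaches from its median); such a margin covers the correction alone and says nothing of how accurate either reaction energy is. Worked on this step, the rule by the count of molecules keeps -5.4 kcal/mol; computed: -6.5 kcal/mol; 1.1 kcal/mol apart, inside the count's margin of 1.8 kcal/mol. The class's rule yields -5.4 kcal/mol less 1.0 kcal/mol, that is -6.4 kcal/mol, and leaves 0.1 kcal/mol to the computed -6.5 kcal/mol: inside the class's margin of 0.4 kcal/mol; here the class's rule comes nearer.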